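Drawn out, the step is `C[O:4][C@@:5](C)(O)/[N:6]=[C:3](/C)O>>C[O:4][C@:3](C)(O)/[N:6]=[C:5](/C)O`, with a methoxy group, a methyl group and a hydroxyl group on C5, and a methyl group and a hydroxyl group on C3. The bonds that change in this step: a carbon-oxygen bond forms, a carbon-oxygen bond breaks, a carbon-nitrogen single bond becomes a double bond and a carbon-nitrogen double bond becomes a single bond; the members of its class, steps that start from one molecule, drawn from a public data set and recomputed here, share this pattern. In the steps of one class the same bonds change and the same ones share an atom; the members have at most 9 non-hydrogen atoms.

The reactant is a neutral open-chain molecule with no ring and no formal charge. N6 stands between the two reacting carbons, joined to C5 by a single bond and to C3 by a double bond. C5 is a saturated carbon with three of its four bonds going to heteroatoms: O4, the hydroxyl oxygen and N6. O4 is the oxygen of the methoxy group, and C5 is the reacting carbon it is bonded to in the reactant. In this step C3-O4 forms and C5-O4 breaks. C3-N6 drops to a single bond and C5-N6 rises to a double bond. At the saddle point C3, O4, C5 and N6 form a ring of four atoms. In the product the methoxy group stands on C3, now a saturated carbon, and C5 now bears the double bond to N6. The plain drawings of the two molecules carry opposite stereo marks at the saturated carbon and are otherwise identical, which makes the product, as drawn, the mirror image of the reactant.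

Both barriers count from the minimum at the reactant end of the path, at B3LYP-D3(BJ)/def2-SVP, with geometries and harmonic frequencies of that level, as an ideal gas at 298.15 K and 1 atm; in this class one molecule passes through the saddle point. To the electronic barrier are added the changes in zero-point energy and thermal enthalpy and the entropy term, which is minus the temperature times the change in entropy. This step's barrier is 43.4 kcal/mol in electronic energy and 41.3 kcal/mol in free energy: a correction of -2.1 kcal/mol. Among 66 steps of this class the correction runs from -2.9 kcal/mol to -0.5 kcal/mol in four cases of five, with -1.5 kcal/mol as its median; the step told here lies inside that range. For a further step of the class: its electronic barrier less 1.5 kcal/mol, margin 1.4 kcal/mol: enough in at least four of five counted steps. Tried on this step: 43.4 kcal/mol with 1.5 kcal/mol taken off comes to 41.9 kcal/mol; the calculation gives 41.3 kcal/mol: 0.6 kcal/mol off, inside the margin.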